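The question asks which bonds change in the step `Clc1ccccc1[CH2:8][C:6][Cl:1]>>Clc1ccccc1/[CH:8]=[CH:6]\[Cl:1]` and what barrier this step has.

H8-C6 has to form, H8-C8 has to break, and C8-C6 rises to a double bond. The step drawn here, read from left to right, is a 1,2-shift of hydrogen in a singlet carbene.

The reactant is a benzene ring with two neighbouring substituents, a chlorine atom and a two-carbon chain. The ring has six carbon atoms, and its chlorine stands on the ring carbon next to the one that carries C8. The chain runs from that ring carbon through C8 to C6, and Cl1 stands at its end. C8 is a saturated carbon with four neighbours: the ring carbon, C6, H8 and a second hydrogen. C6 is the carbene carbon. It has two neighbours, C8 and Cl1, and bears no hydrogen. C8-C6 is a single bond in the reactant, and no atom carries a formal charge as drawn.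

H8 passes from C8 to the adjacent C6, and the three atoms H8, C8 and C6 are the reacting centre. The second hydrogen stays on C8, and the ring stays joined to C8. Cl1 stays on C6, with a single bond drawn on both sides of the reaction. The ring and its chlorine are the same in both drawings. No atom enters or leaves, so the two molecules are isomers.

New in the product are the H8-C6 bond and the C8-C6 double bond: C8 now bears one hydrogen and the ring, C6 bears the former H8 and Cl1, and the ring and Cl1 are drawn cis across the double bond.

Electronic energies in the gas phase, barriers from the reactant at its lowest located minimum; both levels on geometries from B3LYP-D3(BJ)/def2-SVP. This step's barrier is 11.1 kcal/mol at B3LYP/def2-SVP and 11.5 kcal/mol at B3LYP-D3(BJ)/def2-SVP: it moves by +0.4 kcal/mol. Its class, 117 steps computed alike, has a median of +0.3 kcal/mol for that change, with eight of ten from 0.0 kcal/mol to +1.3 kcal/mol: this step lies inside that span. Between B3LYP/def2-SVP and B3LYP-D3(BJ)/def2-SVP the class's median move is small, +0.3 kcal/mol: on a next step of this class computed alike it is the allowance that counts: 1.0 kcal/mol around the barrier at B3LYP/def2-SVP with the median added, as in eight of ten or more of these steps. On this step itself 11.1 kcal/mol with the median added gives 11.4 kcal/mol, 0.1 kcal/mol from the 11.5 kcal/mol at B3LYP-D3(BJ)/def2-SVP: within that allowance; taken as it is, the barrier at B3LYP/def2-SVP misses that at B3LYP-D3(BJ)/def2-SVP by 0.4 kcal/mol; this step is one of the 117 steps counted.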